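`Br[c:4]1o[cH:7][cH:6][cH:8]1.C1CC1[CH:1]=[O:9]>>Br[C@:4]12O[C@H:7]([CH:6]=[CH:8]1)[O:9][C@H:1]2C1CC1`

`CO[c:4]1o[cH:7][cH:6][cH:8]1.C1CC1[CH:1]=[O:9]>>CO[C@:4]12O[C@H:7]([CH:6]=[CH:8]1)[O:9][C@H:1]2C1CC1`

The two reactions drawn here belong to one class: read from left to right, each is a hetero-Diels-Alder reaction of a diene with a heterodienophile.

One substituent separates the two structures: the bromo member carries a bromine atom on C4 of the furan, and the methoxy member carries a methoxy group on that same carbon. In each reaction the substituted furan is the diene, with C4, C8, C6 and C7 as its four carbons and the ring oxygen joining C4 to C7. The heterodienophile is the same molecule in both members, cyclopropanecarbaldehyde, whose carbonyl unit is C1 and O9 and whose cyclopropyl ring stands on C1. Two bonds form, C4-C1 and C7-O9, and no bond is drawn as breaking. C4-C8, C6-C7 and C1-O9 each drop to a single bond, and C8-C6 rises to a double bond. The varied group stands directly on an atom that gains a bond: C4 is the carbon that takes up C1. Each product is bicyclic, with a ring of six atoms, C4, C8, C6, C7, O9 and C1, spanned by the former furan oxygen between C4 and C7. C4 is a bridgehead there and still bears the bromine atom or the methoxy group.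

The barriers are told in electronic energy, all of them at B3LYP-D3(BJ)/def2-SVP; for either member a barrier is the height above the separated molecules; which barrier is the lower is said only for gaps over 1.0 kcal/mol; the geometries come from the gas phase for both media. The members are compared by their exo transition states, and the endo ones are left out. The barriers in the gas phase are 27.1 kcal/mol for the bromo member and 29.0 kcal/mol for the methoxy member; between the two lies a gap of 1.9 kcal/mol, the bromo member being the lower. In a conductor-like polarizable continuum model of acetonitrile one finds a barrier of 27.4 kcal/mol for the bromo member and of 30.3 kcal/mol for the methoxy member; the gap is 2.9 kcal/mol, and the lower barrier is the bromo member's. The barriers move by +0.3 kcal/mol for the bromo member and by +1.3 kcal/mol for the methoxy member between the gas phase and the conductor-like model of acetonitrile; the gap, the methoxy member's barrier less the bromo member's, goes from +1.9 kcal/mol to +2.9 kcal/mol: a move of 1.0 kcal/mol. Across 501 counted pairs of 513 reactions in this class, a single barrier moves by a median of 0.9 kcal/mol, the gap of a pair by a median of 0.6 kcal/mol, signs left aside; eight of ten gaps keep within 1.3 kcal/mol; among the 350 pairs with a called gap in the gas phase the order is the same in the conductor-like model of acetonitrile for 322, the other way round for none and too close to call for 28; this pair is one of those counted. As for a further pair of this class, the gap in the gas phase stands for the gap in the conductor-like model of acetonitrile, give or take 1.3 kcal/mol in eight cases of ten; a barrier by itself moves by 0.9 kcal/mol in the median, more than a gap (0.6 kcal/mol) but less than twice as far; how true the continuum model is lies outside these numbers. This pair's own move of the gap, 1.0 kcal/mol, lies within the 1.3 kcal/mol of eight in ten; the order of the two holds, with the bromo member the lower in the gas phase as in the conductor-like model of acetonitrile.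

How often such an estimate holds was counted on some computed cases of the class; for further cases it may hold less often.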